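Faced with `[C@H]1(/C(C(C)=NC(C)=C1C(n1cncc1)=O)=C(\O)OC)[c:7]1ccc[c:8]([N+]([O-])=O)[cH:3]1.[CH3:5]>>[N+]([C:8]1[C@@H:3]([CH3:5])[C:7](C=CC=1)[C@@H]1/C(=C(/OC)O)C(=NC(C)=C1C(=O)n1cncc1)C)(=O)[O-]`, the forecaster reasoned that the new bond would more than repay the loss to the ring. The change drawn is an addition of a small carbon radical to a ring carbon of a six-membered aromatic ring. Read the labels with me: C3 is a ring carbon bonded to C7 and C8, C7 carries the six-membered nitrogen ring, C8 carries the nitro group, and C5 is the methyl carbon. In the product, C7-C3 and C8-C3 are drawn as single bonds, and C7 is drawn as the radical centre.

What comes of that first thought? The forecaster expected an early transition state, with C3-C5 staying long and C3 only starting to pyramidalise.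

And how high should the barrier be? The forecaster reasoned that new spin would fall on C7 and C8 and that the nitro group would delocalise it. It expected slight help from the group on C7. It also thought the methyl radical would favour a ring made electron-poor by the nitro group. Against that, the groups on C7 and C8 should hinder the approach to C3. The forecaster assumed the nitro group could twist a little. It concluded that these effects would largely cancel. You still have to pay for two molecules becoming one, though. The forecaster argued that the lost translational and rotational entropy would add to the electronic barrier at standard pressure, and that zero-point changes would add a little more. The forecaster inferred the length of C3-C5 in the transition structure from the early character and the mild polar assistance.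

Now, what do you find when you compute it? The measure is gas-phase free energy (low modes treated after Grimme, 298 K, 1 atm), from the separate molecules. The origin of both energies and geometries is OrbMol v2 (a neural network potential).

How high is the climb? The calculation finds a 17.4 kcal/mol barrier. The blind guess of 17.5 kcal/mol for the barrier lies 0.1 kcal/mol over the calculated value. And the step as a whole? Here you have a -5.7 kcal/mol reaction energy between the separate, relaxed molecules of both sides. The path was followed from a single initial conformer.

Turn to the ring around C3. The reactant has C7-C3 of length 1.39 Å at the path's start and a C8-C3 distance of 1.38 Å in the path's first minimum. The product has C7-C3 measuring 1.50 Å in the path's last minimum and a C8-C3 distance of 1.49 Å at the path's end, along with C3-C5 at 1.55 Å at the path's end. The transition state has C7-C3 at 1.42 Å at the transition state and a C8-C3 distance of 1.40 Å at the saddle point.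

What about the forming bond in that same structure? The saddle point shows C3-C5 at 2.23 Å in the transition structure. The guess of 2.28 Å for C3-C5 is 0.05 Å longer than the calculated value. The potential was fitted to ωB97M-V/def2-TZVPD. The energy of the separated reactants was raised by four tenths of a kcal/mol, to match DFT on like steps.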